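The ring to hold in mind is the ring of five reacting atoms at the saddle point of `CC[N+:6](=[CH2:3])[O-:2].C[C:8]#[C:1]Br>>CC[N:6]1[CH2:3][C:1](Br)=[C:8](C)[O:2]1`: C3, C1, C8, O2 and N6, in that order around, closing back on C3.

Take the left-hand partner, `[CH2:3]=[N+:6]([O-:2])CC`. N6 carries an ethyl group, a double bond to the methylene carbon C3 and a single bond to O2; as drawn, N6 bears a formal plus charge and O2 a formal minus charge. That gives a chain of three atoms, C3, N6 and O2, whose two end atoms are the ones that take new bonds.

The other partner, `C[C:8]#[C:1]Br`, is a bromoalkyne: C1 carries the bromine, C8 carries a methyl group, and a triple bond joins them.

Now read the labels across the arrow. Two bonds form: C3-C1 and O2-C8. The orientation is fixed by the labels: the bromine-bearing carbon goes to the methylene end, the methyl-bearing carbon to the oxygen. C3-N6 drops to a single bond, and C1-C8 drops to a double bond. In `CC[N:6]1[CH2:3][C:1](Br)=[C:8](C)[O:2]1` the formal charges are gone, and N6 keeps its ethyl group and its bond to O2. The drawn product is a ring of five with the bromine on C1, the methyl group on C8 and a double bond between them; C3 is now a ring methylene between N6 and C1. All of this is one step on the path: the two partners meet as a complex, pass one saddle point and reach the product.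

No structure was relaxed in a solvent: each number there rests on single points at the gas-phase geometries and is set against the gas phase; energies are electronic, at B3LYP-D3(BJ)/def2-SVP, the barrier counted from the complex of the two partners; 0.5 kcal/mol or less counts as about the same. The calculation gives this step a barrier of 14.9 kcal/mol in the gas phase. C3-C1 and O2-C8 are the two bonds that form in this step. Acetonitrile raises the barrier by 1.2 kcal/mol in the conductor-like model and raises it by 0.4 kcal/mol in SMD: the second counts as about the same as in the gas phase. The ethyl group on N6 and the methyl group on C8 stand outside the list of bonds that change. Toluene raises the barrier by 0.6 kcal/mol in the conductor-like model and raises it by 0.1 kcal/mol in SMD: the second counts as about the same as in the gas phase. The bromine on C1 stands outside that list as well. In the conductor-like model the barrier comes out 0.6 kcal/mol higher in acetonitrile than in toluene. The charges are IAO charges. The labelled atoms are, as drawn, the methylene carbon C3, the nitrogen N6, the oxygen O2 and the alkyne carbons C1 and C8; at them C3-C1 and O2-C8 form, C3-N6 drops to a single bond and C1-C8 drops to a double bond. At the transition state the labelled atoms bear 0.22 e less charge, signs aside, than at the reactant end of the path. In every 100 steps computed alike whose labelled atoms bear over 0.10 e less charge, signs aside, at the transition state, acetonitrile in the conductor-like model lowers the barrier in 31, raises it in 33 and leaves it about the same in 36: this step belongs to the 33 with the higher barrier; in SMD acetonitrile leaves this step's barrier about the same.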